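Whoever forecasts this step blind can see the structures, the bonds that change, the level and the medium, and cannot see a single number from the calculation. The reaction as drawn is `c1ccc([C:2]#[N+:8][S-:5])cc1.c1cncc(C[C:1]#[CH:7])c1>>c1ccc(-[c:2]2[n:8][s:5][cH:7][c:1]2Cc2cccnc2)cc1`. The step drawn here, read from left to right, is a 1,3-dipolar cycloaddition of a nitrile sulfide to an alkyne. Partner A is `[S-:5][N+:8]#[C:2]c1ccccc1`, which bears C2, S5 and N8, and partner B is `[CH:7]#[C:1]Cc1cccnc1`, which bears C1 and C7. Partner A carries a phenyl ring on C2; C2 is bonded to N8, and N8 to S5. In partner B a methylene group links a pyridine ring to C1, and C7 is the terminal alkyne carbon with its hydrogen. Two bonds form, C2-C1 and S5-C7. The product holds a five-membered ring. So the dipole carbon C2 meets the substituted alkyne carbon C1, and S5 meets the terminal C7.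

The forecaster reasoned that the orbital match would favour the opposite pairing of the ends. It expected the path as drawn to be the somewhat less favoured of the two. The forecaster inferred from that comparison a barrier above the complex of the two partners. The forecaster reasoned that C2-C1 would have the better orbital overlap and would be further advanced at the transition state. S5-C7 was expected to stay long at that point, since a sulfur-carbon bond should be intrinsically long. The forecaster judged that a strongly exothermic step should put the transition state before the midpoint of bond formation, but that two bonds already appreciably developed would make it central.

What does the optimised saddle point look like? The structure has a single imaginary frequency of 399i cm-1, and the path has a single stage. The two forming bonds are the next thing to look at in this structure. For the carbon-carbon bond, the calculation sets C2-C1 at 1.45 Å at the product end of the path beside C2-C1 at 2.34 Å at the transition state. The forecast of 2.25 Å for C2-C1 is 0.09 Å shorter than the calculated value and counts as a hit. The sulfur-carbon bond shows S5-C7 at 1.72 Å at the product end of the path and S5-C7 at 2.62 Å at the transition state. The forecast of 2.45 Å for S5-C7 is 0.17 Å shorter than the calculated value. Along the motion that carries the system over the saddle, C2-C1 makes up 76% of the stretching of the two forming bonds in the imaginary mode, while S5-C7 makes up 24% of the stretching of the two forming bonds in the imaginary mode.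

How far have the bonds come at this point? The answer lies in bond orders, and by bond order is meant the Wiberg bond order in the IAO basis, by charge the IAO charge, at B3LYP-D3(BJ)/def2-SVP. The forming bonds stand at a bond order of 0.23 for C2-C1 at the transition state and a bond order of 0.27 for S5-C7. The two bonds already present in the partners carry a bond order of 2.17 for C2-N8 and a bond order of 2.58 for C1-C7. C2-C1 has made 19% of its change in bond order, and S5-C7 has made 22% of its change in bond order. The two forming bonds have made 21% of their change in bond order on average. As for the position of the saddle point on the path, the blind forecast that the transition state would be central does not hold: the saddle point is early. At the transition state, S5-C7 and C2-C1 are about equally far along. How much charge crosses between the partners on the way there? Partner A has given up 0.06 e of charge at the transition state, and partner B has taken up 0.06 e of charge at the transition state.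

The energies come next, and for them, here the level is ωB97M-V/def2-TZVP//B3LYP-D3(BJ)/def2-SVP in the gas phase, energies are told in electronic energy and a barrier is measured from the complex of the two partners, save where something else is named. Partner A has the HOMO of partner A at -5.7 eV at B3LYP-D3(BJ)/def2-SVP and the LUMO of partner A at -1.9 eV at B3LYP-D3(BJ)/def2-SVP. Partner B has the HOMO of partner B at -7.0 eV at B3LYP-D3(BJ)/def2-SVP and the LUMO of partner B at -0.8 eV at B3LYP-D3(BJ)/def2-SVP. Across the two partners, the gap from the HOMO of partner A to the LUMO of partner B at B3LYP-D3(BJ)/def2-SVP, 4.9 eV, and the gap from the HOMO of partner B to the LUMO of partner A at B3LYP-D3(BJ)/def2-SVP, 5.0 eV, are about the same. The step as a whole comes with a reaction energy that comes to -75.3 kcal/mol between the minima at the two ends of the path, in electronic energy at ωB97M-V/def2-TZVP//B3LYP-D3(BJ)/def2-SVP in the gas phase. Each partner also pays a price for taking on its shape at the saddle point, and the electronic distortion energy of partner B at B3LYP-D3(BJ)/def2-SVP in the gas phase, 10.2 kcal/mol, is smaller than that of partner A, 14.9 kcal/mol. Set against that price stands an electronic interaction energy of -20.7 kcal/mol between the two distorted partners at the transition state at B3LYP-D3(BJ)/def2-SVP in the gas phase.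

The remaining question is how high the step climbs from the complex. On the geometries optimised at B3LYP-D3(BJ)/def2-SVP, the saddle point's and those of the minima on both sides, the barrier in electronic energy above the complex of the two partners in the gas phase comes to 16.9 kcal/mol at B3LYP-D3(BJ)/def2-SVP, 20.8 kcal/mol at M06-2X/6-311+G(d,p), 20.3 kcal/mol at M06-2X/6-31G(d), 16.0 kcal/mol at PBE0-D3(BJ)/def2-TZVP and 19.1 kcal/mol at ωB97M-V/def2-TZVP. The blind forecast of 18.0 kcal/mol for the barrier in electronic energy above the complex of the two partners at ωB97M-V/def2-TZVP//B3LYP-D3(BJ)/def2-SVP in the gas phase lies 1.1 kcal/mol under the calculated value and counts as a hit.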